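`COC(=O)C[C:1]#[N+:7][S-:2].c1coc([CH:4]=[O:8])n1`

Notes to self on this step. C1 is the carbon of the triple bond to N7, and it carries a methylene group that leads on to a methyl ester. N7 sits in the middle with a formal positive charge, and S2 at the end carries a formal negative charge. C4 is an aldehyde carbon, joined to an oxazole ring at the ring carbon between that ring's oxygen and nitrogen, and O8 is its carbonyl oxygen. The whole step as drawn: `COC(=O)C[C:1]#[N+:7][S-:2].c1coc([CH:4]=[O:8])n1>>COC(=O)C[C:1]1=[N:7][S:2][O:8][C@@H:4]1c1ncco1`. The step drawn here, read from left to right, is a 1,3-dipolar cycloaddition of a nitrile sulfide to a carbonyl group. This way round is one of two ways in which these two partners could add; calculation alone does not settle which way such partners take in an experiment.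

Reading the drawing: two bonds form, C1-C4 and S2-O8. C1-N7 is drawn triple on the left and double on the right. C4-O8 drops to a single bond. The product as drawn has a new five-membered ring, with the oxazole ring attached to it. Neither the ester group nor the oxazole ring changes in the drawing. N7 has C1 and S2 as its neighbours on both sides. S2 has one neighbour on the left and two on the right. C4 ends up with four different groups: C1, O8, its hydrogen and the oxazole ring, so it is a stereocentre in the product as drawn.

Here the level is B3LYP-D3(BJ)/def2-SVP in the gas phase, energies are told in electronic energy and a barrier is measured from the complex of the two partners, save where something else is named. Bond orders are Wiberg bond orders in the IAO basis. Along the path the bonds change in one stage.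

The atoms to look at are C1 with C4 and S2 with O8. 2% into the stretch of the path in which the bonds change, the electronic energy at B3LYP-D3(BJ)/def2-SVP in the gas phase stands at 7.0 kcal/mol above the complex of the two partners; C1-C4 is 2.66 Å long (bond order 0.04), S2-O8 is 2.85 Å long (0.05).

Where does the transition state lie? The transition state is reached at 54% of the stretch of the path in which the bonds change. How far have the bond changes come there? Judged by how far the bond changes have come at the transition state, 42% on average (under 40% early, over 60% late), the transition state is central; the per cent of the stretch says where it lies on the way, which is another measure. How high does the energy stand at that point? The climb comes out as a barrier of 19.0 kcal/mol in electronic energy above the complex of the two partners at B3LYP-D3(BJ)/def2-SVP in the gas phase. Next to it stands a barrier of 19.3 kcal/mol in electronic energy above the complex of the two partners at ωB97M-V/def2-TZVP//B3LYP-D3(BJ)/def2-SVP in the gas phase.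

Now the same two pairs of atoms on the other side of the transition state, C1-C4 and S2-O8. 74% into the stretch of the path in which the bonds change, the electronic energy at B3LYP-D3(BJ)/def2-SVP in the gas phase stands at 13.1 kcal/mol above the complex of the two partners; C1-C4 is 1.68 Å long (bond order 0.78), S2-O8 is 2.24 Å long (0.55).

The path goes on beyond the point at 74% of that stretch: the energy there is still 19.0 kcal/mol above the minimum at the product end of the path. The step has a reaction energy that comes to -5.9 kcal/mol in electronic energy between the minima at the two ends of the path at B3LYP-D3(BJ)/def2-SVP in the gas phase. On the same geometries the more reliable ωB97M-V/def2-TZVP gives this step a reaction energy of -20.7 kcal/mol.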